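In `CC/[CH:4]=[CH:2]/C(=[OH+])[C:1](C)=[CH2:9]>>CC[C@H:4]1[CH2:9][C+:1](C)C(O)=[CH:2]1` I have one bond to make, C9-C4, and none to break. C9-C1 drops to a single bond. C2-C4 drops to a single bond. The protonated C=O drops to a single bond too, and the bond from C2 to the carbonyl carbon rises to a double bond. The reactant carries its formal positive charge on oxygen, and that oxygen keeps its hydrogen. The product, `CC[C@@H:4]1[CH:2]=C(O)[C+:1](C)[CH2:9]1`, carries that charge on C1, and it has a five-membered ring. As drawn, from left to right, this step is a Nazarov cyclisation.

That settles the drawing. Now I ask what the step costs. How high does the saddle point stand above the reactant? Does that height hold when I change the kind of energy? What do other levels give on the same geometries? What does a continuum medium do to it?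

I need a convention before I write down any energy. Barriers are counted from the reactant at its lowest located minimum; unless something else is named they are given in electronic energy, in the gas phase, at ωB97M-V/def2-TZVP//B3LYP-D3(BJ)/def2-SVP. My starting number is a 16.5 kcal/mol barrier in electronic energy above the reactant at its lowest located minimum at ωB97M-V/def2-TZVP//B3LYP-D3(BJ)/def2-SVP in the gas phase.

I move along the kinds of energy one at a time. Zero-point energy is the first addition. With it the step shows a 15.6 kcal/mol barrier in electronic energy with zero-point energy above the reactant at its lowest located minimum at ωB97M-V/def2-TZVP//B3LYP-D3(BJ)/def2-SVP in the gas phase. As a shift, going from electronic energy to electronic energy with zero-point energy at B3LYP-D3(BJ)/def2-SVP in the gas phase moves the barrier, counted from the reactant at its lowest located minimum, by 0.9 kcal/mol, which counts as about the same.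

Enthalpy is my next stop. Here I write down a 15.0 kcal/mol barrier in enthalpy above the reactant at its lowest located minimum at ωB97M-V/def2-TZVP//B3LYP-D3(BJ)/def2-SVP in the gas phase. Counted as a change, going from electronic energy to enthalpy at B3LYP-D3(BJ)/def2-SVP in the gas phase lowers the barrier, counted from the reactant at its lowest located minimum, by 1.5 kcal/mol.

Now free energy, with every mode harmonic. I get a 17.0 kcal/mol barrier in free energy (harmonic, 1 atm) above the reactant at its lowest located minimum at ωB97M-V/def2-TZVP//B3LYP-D3(BJ)/def2-SVP in the gas phase. As a change again, going from electronic energy to free energy (harmonic, 1 atm) at B3LYP-D3(BJ)/def2-SVP in the gas phase moves the barrier, counted from the reactant at its lowest located minimum, by 0.5 kcal/mol, which counts as about the same.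

The low modes need a word. In the treatment after Grimme, each vibration's entropy lies between that of a harmonic oscillator and that of a free rotor, the softer the vibration the closer to the rotor, while zero-point energy and enthalpy stay harmonic. With those low modes I get a 16.4 kcal/mol barrier in free energy (low modes after Grimme, 1 atm) above the reactant at its lowest located minimum at ωB97M-V/def2-TZVP//B3LYP-D3(BJ)/def2-SVP in the gas phase. As a change, going from electronic energy to free energy (low modes after Grimme, 1 atm) at B3LYP-D3(BJ)/def2-SVP in the gas phase moves the barrier, counted from the reactant at its lowest located minimum, by 0.1 kcal/mol, which counts as about the same.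

The standard state comes last among the kinds. With harmonic modes I write a 17.0 kcal/mol barrier in free energy (harmonic, 1 M) above the reactant at its lowest located minimum at ωB97M-V/def2-TZVP//B3LYP-D3(BJ)/def2-SVP in the gas phase. With the low modes after Grimme I write a 16.4 kcal/mol barrier in free energy (low modes after Grimme, 1 M) above the reactant at its lowest located minimum at ωB97M-V/def2-TZVP//B3LYP-D3(BJ)/def2-SVP in the gas phase.

The structures now stay as they are, and I change the functional and the basis set. Keeping the structures of the saddle point and of the minima on both sides as B3LYP-D3(BJ)/def2-SVP gave them, the barrier in electronic energy above the reactant at its lowest located minimum in the gas phase is 17.4 kcal/mol at B3LYP-D3(BJ)/def2-SVP, 14.9 kcal/mol at PBE0-D3(BJ)/def2-SVP, 14.6 kcal/mol at PBE0-D3(BJ)/def2-TZVP, 17.0 kcal/mol at ωB97X-D/def2-SVP and 16.5 kcal/mol at ωB97M-V/def2-TZVP. Taken one at a time, set against B3LYP-D3(BJ)/def2-SVP, PBE0-D3(BJ)/def2-SVP//B3LYP-D3(BJ)/def2-SVP lowers the barrier, counted from the reactant at its lowest located minimum, by 2.5 kcal/mol, both in electronic energy in the gas phase. Then, set against B3LYP-D3(BJ)/def2-SVP, PBE0-D3(BJ)/def2-TZVP//B3LYP-D3(BJ)/def2-SVP lowers the barrier, counted from the reactant at its lowest located minimum, by 2.8 kcal/mol, both in electronic energy in the gas phase. And set against B3LYP-D3(BJ)/def2-SVP, ωB97X-D/def2-SVP//B3LYP-D3(BJ)/def2-SVP moves the barrier, counted from the reactant at its lowest located minimum, by 0.4 kcal/mol, which counts as about the same, both in electronic energy in the gas phase.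

The medium is my final change. I take the continuum models one by one. Going from the gas phase to a conductor-like polarizable continuum model of toluene at B3LYP-D3(BJ)/def2-SVP, in electronic energy, lowers the barrier, counted from the reactant at its lowest located minimum, by 1.2 kcal/mol. Likewise, going from the gas phase to the SMD (solvation model based on density) continuum model of toluene at B3LYP-D3(BJ)/def2-SVP, in electronic energy, lowers the barrier, counted from the reactant at its lowest located minimum, by 1.4 kcal/mol. For the second solvent, going from the gas phase to a conductor-like polarizable continuum model of acetonitrile at B3LYP-D3(BJ)/def2-SVP, in electronic energy, lowers the barrier, counted from the reactant at its lowest located minimum, by 2.0 kcal/mol. And going from the gas phase to the SMD (solvation model based on density) continuum model of acetonitrile at B3LYP-D3(BJ)/def2-SVP, in electronic energy, lowers the barrier, counted from the reactant at its lowest located minimum, by 2.6 kcal/mol.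

Now I look at where the step leads. The step has a -6.3 kcal/mol reaction energy in electronic energy between the minima at the two ends of the path at B3LYP-D3(BJ)/def2-SVP in the gas phase. It also has a -8.1 kcal/mol reaction energy in electronic energy between the minima at the two ends of the path at ωB97M-V/def2-TZVP//B3LYP-D3(BJ)/def2-SVP in the gas phase.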